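Question: for the addition of `CC(C)[C:3]#[N+:7][O-:1]` to `C/[CH:9]=[CH:8]/OC`, giving the ring `CO[C@H]1C(C(C)C)=NO[C@@H]1C`, how high is the barrier, how long are the two new bonds at the saddle point, and where along the way does that saddle point lie?

The forecaster thought at once of a cycloaddition in which a three-atom unit closes onto a double bond. It reasoned that the carbon end of the three-atom unit would pair best with the alkene carbon remote from the methoxy group. The forecaster judged that the bonds as given join the partners the other way round, and it thought of this as an electronic mismatch. The forecaster argued that this mismatch should push the barrier up. It reasoned also that the isopropyl group and the substituents on both alkene carbons should add to the barrier. On the geometry, the forecaster assumed that the carbon-carbon bond would be the stronger of the two new bonds, and it expected that bond to be the shorter one at the saddle point. It thought that the methoxy group would make its carbon the poorer nucleophile, so the gap between the two lengths should stay limited. The forecaster reasoned that two new single bonds bought with pi bonds should release much energy, and it concluded that the saddle point should come at a stage where both new bonds are still long against their final lengths.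

Now the structures themselves, and then the calculation. To fix the names, partner A is `CC(C)[C:3]#[N+:7][O-:1]`, which bears O1, C3 and N7, and partner B is `C/[CH:9]=[CH:8]/OC`, which bears C8 and C9. In partner A the isopropyl group sits on C3, which is drawn with a triple bond to N7, and N7 carries the formally negative O1. In partner B the methoxy group stands on C8 and a methyl group on C9. C3-C8 forms and O1-C9 forms, so a ring closes through C3, N7, O1, C9 and C8. In the product, C3-N7 is drawn as a double bond, and C8-C9 drops to a single bond. The reacting atoms form a ring of five atoms at the transition state, and along the path the bonds change in one stage.

The geometry comes before the energy. The optimised saddle point has C3-C8 at 2.15 Å at the transition state. On the carbon-carbon distance, the forecast of 2.15 Å for C3-C8 is exactly the calculated value and counts as a hit. This bond ends as C3-C8 at 1.52 Å at the product end of the path. The other contact appears at the saddle point as O1-C9 at 2.31 Å at the transition state. The forecast of 2.35 Å for O1-C9 is 0.04 Å longer than the calculated value and counts as a hit. Once the ring is closed the same contact stands as O1-C9 at 1.45 Å at the product end of the path.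

How far have the bonds come at that point? A word on the measures is needed: the charges are IAO charges and the bond orders are of Wiberg's kind, in the IAO basis, at B3LYP-D3(BJ)/def2-SVP. By these measures C3-C8 stands at 35% of its change in bond order at the transition state, and O1-C9 stands at 26% of its change in bond order. Set side by side, the bond order of O1-C9 at the transition state, 0.24, is smaller than that of C3-C8, 0.33. Among the bonds of the starting molecules, the computed structure shows C3-N7 with a bond order of 2.07 at the transition state, C8-C9 with a bond order of 1.52 and N7-O1 with a bond order of 1.36. For the pair of new bonds, the two forming bonds have made 30% of their change in bond order on average. As to the place of the saddle point on the way, the blind forecast that the transition state would be early holds: the transition state is early.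

Charge moves between the molecules as well: partner A has taken up 0.09 e of charge at the transition state, and partner B has given up 0.09 e of charge at the transition state.

What remains is the energy. The convention is this: barriers are counted from the complex of the two partners; unless something else is named they are given in electronic energy, in the gas phase, at ωB97M-V/def2-TZVP//B3LYP-D3(BJ)/def2-SVP. Across the whole step the calculation finds a -40.4 kcal/mol reaction energy in electronic energy between the minima at the two ends of the path at ωB97M-V/def2-TZVP//B3LYP-D3(BJ)/def2-SVP in the gas phase. A continuum for the surroundings was tried too, and going from the gas phase to the SMD (solvation model based on density) continuum model of toluene at B3LYP-D3(BJ)/def2-SVP, in electronic energy, raises the barrier, counted from the separated molecules, by 1.9 kcal/mol. With the other medium, going from the gas phase to the SMD (solvation model based on density) continuum model of acetonitrile at B3LYP-D3(BJ)/def2-SVP, in electronic energy, raises the barrier, counted from the separated molecules, by 2.2 kcal/mol. Several functionals were applied to the same geometries, and the barrier in electronic energy above the complex of the two partners in the gas phase, always with the saddle point and the minima on both sides as optimised at B3LYP-D3(BJ)/def2-SVP, comes to 19.7 kcal/mol at B3LYP-D3(BJ)/def2-SVP, 22.9 kcal/mol at M06-2X/6-31G(d), 19.6 kcal/mol at PBE0-D3(BJ)/def2-SVP, 23.4 kcal/mol at ωB97X-D/def2-SVP and 22.8 kcal/mol at ωB97M-V/def2-TZVP. For the height of the climb, the blind forecast of 15.0 kcal/mol for the barrier in electronic energy above the complex of the two partners at ωB97M-V/def2-TZVP//B3LYP-D3(BJ)/def2-SVP in the gas phase lies 7.8 kcal/mol under the calculated value.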